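`N#CC[N:6]=[N+:2]=[N-:5].C[C:1]1=[CH:8]C1`

Five atoms make up the ring in which the bonds change, N6, N2 and N5 from one molecule and C8 and C1 from the other, in the step `N#CC[N:6]=[N+:2]=[N-:5].C[C:1]1=[CH:8]C1>>C[C@:1]12C[C@H:8]1[N:5]=[N:2][N:6]2CC#N`.

The step drawn here, read from left to right, is a 1,3-dipolar cycloaddition of an azide to an alkene.

What are the two molecules on the left? The first, `N#CC[N:6]=[N+:2]=[N-:5]`, is cyanomethyl azide, with a chain of three nitrogen atoms. N6 carries the cyanomethyl group, N2 in the middle bears a formal positive charge, and N5 at the end bears a formal negative charge. The second, `C[C:1]1=[CH:8]C1`, is a cyclopropene: a three-membered carbon ring with a double bond between C1 and C8. C1 carries a methyl group and C8 a hydrogen atom.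

What is the one molecule on the right? The product, `C[C@:1]12C[C@H:8]1[N:5]=[N:2][N:6]2CC#N`, is bicyclic and uncharged: a five-membered ring holding three nitrogen atoms shares C1-C8 with a three-membered carbon ring.

Which bonds are new? Two bonds form, N6-C1 and N5-C8.

Which end of the azide goes to which carbon? As drawn, N6, the nitrogen with the cyanomethyl group, joins C1, the carbon with the methyl group. N5, which carries no substituent, joins C8, the carbon with the hydrogen atom.

What is gone from the left side? C1-C8 drops to a single bond, and N6-N2 drops to a single bond. The formal charges on N2 and N5 are lost as well.

What do the new bonds make of the two carbon atoms? C1 and C8 are both stereocentres in the product, each with the configuration given in the drawing.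

The geometries, the harmonic frequencies and the energies all come from one level, B3LYP-D3(BJ)/def2-SVP in the gas phase; throughout this class two molecules become one; both reaction energies are differences between the separate, relaxed molecules of the two sides, product side less reactant side; each species counts as an ideal gas at 1 atm, 298.15 K.

The electronic reaction energy of this step, -54.7 kcal/mol, becomes -36.2 kcal/mol in free energy: the correction amounts to +18.5 kcal/mol.

By itself the entropy term is +15.3 kcal/mol: of two molecules' translation and rotation only one molecule's is left in the product; the remaining +3.2 kcal/mol of the correction comes from zero-point energy and thermal enthalpy.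

Whatever the class, over 22,021 computed steps in which two molecules become one, the largest with 28 non-hydrogen atoms, the correction has a median of +18.1 kcal/mol, and four in five lie between +16.1 kcal/mol and +19.7 kcal/mol; so a step of no known class is estimated by its electronic reaction energy plus 18.1 kcal/mol, with 2.0 kcal/mol as the margin. The margin is too narrow for some kinds of joining, though, whose correction is only about 15 kcal/mol.

Counting this class alone, 636 steps give a median correction of +17.5 kcal/mol, four in five between +16.6 kcal/mol and +18.5 kcal/mol; this step lies at the upper end of that range.

To estimate the reaction energy in free energy of a further step of this class, add 17.5 kcal/mol to its electronic reaction energy and allow 1.0 kcal/mol, as far as that range reaches from the median; both margins are on the correction between the two kinds of energy, neither on the level's own error.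

For this step the count of molecules alone leads to -36.6 kcal/mol, the calculation to -36.2 kcal/mol: a gap of 0.4 kcal/mol, inside the count's margin of 2.0 kcal/mol.

The class's rule on this step: -54.7 kcal/mol plus 17.5 kcal/mol gives -37.2 kcal/mol, 1.0 kcal/mol from the computed -36.2 kcal/mol, inside the class's margin of 1.0 kcal/mol; of the two the rule by the count of molecules lands nearer.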